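Let us look at what stands on the board. The diene `CS(=O)(=O)[C:9]([CH:4]=[CH2:5])=[CH2:2]` carries its methylsulfonyl group on C9, and C9 also holds the methylene end C2 and the vinyl arm C4-C5. C2 sits one bond from the sulfur-bearing carbon, and C5 sits two bonds from it. The aldehyde `COCC[CH:1]=[O:8]` has C1 double-bonded to O8, and C1 also bears a hydrogen and the methoxyethyl chain.

We have two diene ends on one side and two carbonyl atoms on the other, so the fork is plain. One way, C2-C1 forms and C5-O8 forms, as `CS(=O)(=O)[C:9]([CH:4]=[CH2:5])=[CH2:2].COCC[CH:1]=[O:8]>>COCC[C@H:1]1[CH2:2][C:9](S(C)(=O)=O)=[CH:4][CH2:5][O:8]1` draws it; this is the meta pair of paths, and it ends in `COCC[C@H:1]1[CH2:2][C:9](S(C)(=O)=O)=[CH:4][CH2:5][O:8]1`. The other way, C5-C1 forms and C2-O8 forms, as `CS(=O)(=O)[C:9]([CH:4]=[CH2:5])=[CH2:2].COCC[CH:1]=[O:8]>>COCC[C@@H:1]1[CH2:5][CH:4]=[C:9](S(C)(=O)=O)[CH2:2][O:8]1` draws it; this is the para pair, and it ends in `COCC[C@@H:1]1[CH2:5][CH:4]=[C:9](S(C)(=O)=O)[CH2:2][O:8]1`. In all four paths C1-O8 drops to a single bond, C2-C9 and C4-C5 drop to single bonds, and C9-C4 rises to a double bond. Each pair then divides by name into an exo path and an endo path, and at each transition state the reacting atoms form a ring of six atoms.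

What should we expect from the structures alone? The forecaster reasoned that the sulfonyl group on C9 should polarise the diene and give C2 the larger terminal orbital coefficient. The forecaster thought that C2 should pair with C1. It argued that the para paths would force the carbon-carbon bond onto C5, the less favourable terminus. The forecaster expected that both meta paths would have barriers below both para paths. The forecaster thought that the ether oxygen of an endo chain could reach the diene fragment, and that this electrostatic contact would lower each endo saddle point relative to its exo partner. The forecaster judged that the regiochemical gap would stay the larger effect.

What follows is electronic energy at ωB97M-V/def2-TZVP on geometries from B3LYP-D3(BJ)/def2-SVP in the gas phase, with each barrier counted from the separated molecules, wherever nothing else is named. The blind forecast that the barriers would rise in the order the endo meta path, the exo meta path, the endo para path and the exo para path does not hold: in rising order of the barrier in electronic energy above the separated molecules at ωB97M-V/def2-TZVP//B3LYP-D3(BJ)/def2-SVP in the gas phase: the exo para path, 20.3 kcal/mol; the endo para path, 22.6 kcal/mol; the endo meta path, 25.2 kcal/mol; the exo meta path, 26.6 kcal/mol.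

Now we walk each path to its transition state. The bond orders are of Wiberg's kind, in the IAO basis and the charges are IAO charges, at B3LYP-D3(BJ)/def2-SVP. We begin with the new bonds of one meta path: C2-C1 stands at 43% of its change in bond order at the transition state of the exo meta path, and C5-O8 stands at 40% of its change in bond order. The para bonds come next: C5-C1 stands at 45% of its change in bond order at the transition state of the exo para path, and C2-O8 stands at 41% of its change in bond order. Now the endo meta bonds, where C2-C1 stands at 46% of its change in bond order at the transition state of the endo meta path, and C5-O8 stands at 41% of its change in bond order. And the endo para bonds, where C5-C1 stands at 39% of its change in bond order at the transition state of the endo para path, and C2-O8 stands at 47% of its change in bond order. As for where each saddle point stands on its path, the transition state is central in all four paths.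

Now the para pair, which shares its bonds and differs by name. The exo para path is favoured over the endo para path, of the paths computed: the barrier in electronic energy above the separated molecules at ωB97M-V/def2-TZVP//B3LYP-D3(BJ)/def2-SVP in the gas phase of the endo para path lies 2.3 kcal/mol above that of the exo para path. At the carbonyl atoms of this pair we find a charge of 0.16 e on C1 at the transition state of the exo para path and a charge of -0.44 e on O8. Its endo partner shows a charge of 0.19 e on C1 at the transition state of the endo para path and a charge of -0.40 e on O8.

Where do the four paths end? In rising order of the reaction energy in electronic energy between the separate, relaxed molecules of the two sides at ωB97M-V/def2-TZVP//B3LYP-D3(BJ)/def2-SVP in the gas phase: the endo meta path, -31.5 kcal/mol, and the endo para path, -31.5 kcal/mol, and the exo meta path, -31.5 kcal/mol, and the exo para path, -31.5 kcal/mol, about the same.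

Last, the para pair once more. One of its paths comes to a 13.5 kcal/mol barrier in electronic energy above the separated molecules at B3LYP-D3(BJ)/def2-SVP in the gas phase on the exo para path. The other comes to a 15.2 kcal/mol barrier in electronic energy above the separated molecules at B3LYP-D3(BJ)/def2-SVP in the gas phase on the endo para path.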